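Question: how high is the barrier of the allyl shift in `[CH2:4]=[CH:1][CH2:10][O:3][c:5]1[cH:6][cH:11][cH:9]cc1CO`, and how far does the answer depend on the level of theory?

As drawn, the ether oxygen O3 sits on ring carbon C5 and carries the allyl chain through C10, with C1 and the terminal C4 beyond it. One neighbour of C5 in the ring is C6, which bears only hydrogen. The other neighbour bears the hydroxymethyl group. In the step, C6-C4 forms and O3-C10 breaks. C5-O3 rises to a double bond, C10-C1 rises to a double bond, and C1-C4 drops to a single bond. The product `[CH2:10]=[CH:1][CH2:4][C@H:6]1[CH:11]=[CH:9]C=C(CO)[C:5]1=[O:3]` is a cyclohexadienone in which C6 has become tetrahedral and holds the allyl chain. At the transition state six labelled atoms, C6, C5, O3, C10, C1 and C4, make up a ring in the boat shape.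

The forecaster reasoned that a boat should cost somewhat above a chair, and that the penalty would stay limited because oxygen and the benzene ring constrain the reacting ring anyway. It reasoned that disturbing the benzene ring on the way would add to the climb beyond that of a plain aliphatic allyl vinyl ether. For the reaction energy, the forecaster argued that the loss of the benzene ring's stabilisation should be nearly balanced by the new carbonyl group and the new carbon-carbon bond. It expected a closer contact of the hydroxyl hydrogen with the carbonyl oxygen to tip the balance slightly toward the product.

A convention comes before any energy: what follows is electronic energy at ωB97M-V/def2-TZVP on geometries from B3LYP-D3(BJ)/def2-SVP in the gas phase wherever nothing else is named, with each barrier counted from the reactant at its lowest located minimum. For this boat saddle point the calculation gives a 42.0 kcal/mol barrier in electronic energy above the reactant at its lowest located minimum at ωB97M-V/def2-TZVP//B3LYP-D3(BJ)/def2-SVP in the gas phase. The blind forecast of 36.0 kcal/mol for the barrier in electronic energy above the reactant at its lowest located minimum at ωB97M-V/def2-TZVP//B3LYP-D3(BJ)/def2-SVP in the gas phase lies 6.0 kcal/mol under the calculated value. The dienone is reached with a 7.5 kcal/mol reaction energy in electronic energy between the separate, relaxed molecules of the two sides at ωB97M-V/def2-TZVP//B3LYP-D3(BJ)/def2-SVP in the gas phase. As to the balance between the two sides, the blind forecast of -3.0 kcal/mol for the reaction energy in electronic energy between the separate, relaxed molecules of the two sides at ωB97M-V/def2-TZVP//B3LYP-D3(BJ)/def2-SVP in the gas phase lies 10.5 kcal/mol under the calculated value.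

One saddle point can be quoted with several numbers. On the geometries optimised at B3LYP-D3(BJ)/def2-SVP, the saddle point's and those of the minima on both sides, the barrier in electronic energy above the reactant at its lowest located minimum in the gas phase comes to 34.4 kcal/mol at B3LYP-D3(BJ)/def2-SVP, 32.0 kcal/mol at B3LYP-D3(BJ)/6-31G(d), 42.2 kcal/mol at M06-2X/6-311+G(d,p), 38.6 kcal/mol at PBE0-D3(BJ)/def2-SVP and 42.0 kcal/mol at ωB97M-V/def2-TZVP. Set against the geometry's own level, going from B3LYP-D3(BJ)/def2-SVP to B3LYP-D3(BJ)/6-31G(d)//B3LYP-D3(BJ)/def2-SVP, in electronic energy in the gas phase, lowers the barrier, counted from the reactant at its lowest located minimum, by 2.4 kcal/mol. With another functional, going from B3LYP-D3(BJ)/def2-SVP to PBE0-D3(BJ)/def2-SVP//B3LYP-D3(BJ)/def2-SVP, in electronic energy in the gas phase, raises the barrier, counted from the reactant at its lowest located minimum, by 4.2 kcal/mol. Finally, going from B3LYP-D3(BJ)/def2-SVP to M06-2X/6-311+G(d,p)//B3LYP-D3(BJ)/def2-SVP, in electronic energy in the gas phase, raises the barrier, counted from the reactant at its lowest located minimum, by 7.9 kcal/mol.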